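The ring of atoms in which the bonds change belongs to the saddle point of the reaction `[CH:7]#[N+:1][NH-:4].CC(=O)O[C:5]1=[CH:9]CCC1>>CC(=O)O[C@:5]12CCC[C@H:9]1[NH:4][N:1]=[CH:7]2`, and it has five members: C7, N1 and N4 from one molecule, C5 and C9 from the other. As drawn, from left to right, this step is a 1,3-dipolar cycloaddition of a nitrile imine to an alkene.

The three-atom partner is `[CH:7]#[N+:1][NH-:4]`. Its chain runs C7, N1, N4. C7 is a terminal carbon that carries one hydrogen and is joined to N1 by a triple bond. N1 bears the formal positive charge, and N4, at the other end of the chain, bears the formal negative charge and one hydrogen. Hydrogen is the sole substituent at each end of this chain, so neither terminus carries a further group.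

The alkene is `CC(=O)O[C:5]1=[CH:9]CCC1`, a ring of five carbon atoms with one double bond, C5-C9. Its two alkene carbons differ as drawn. C5 carries the acetoxy group, attached through the single-bonded oxygen of the ester, and it has no hydrogen. C9 carries one hydrogen. Three methylene groups complete the carbocycle, and one of them stands next to each alkene carbon.

The product is `CC(=O)O[C@:5]12CCC[C@H:9]1[NH:4][N:1]=[CH:7]2`. Two bonds form, C7-C5 and N4-C9. The carbon terminus of the chain thus joins the carbon that bears the acetoxy group, and the nitrogen terminus joins the carbon that bears the hydrogen. C5-C9 drops to a single bond, and C7-N1 drops to a double bond. N1-N4 is drawn as a single bond on both sides of the arrow. The formal charges are gone from the drawn product, in which N4 retains its hydrogen, C7 retains its hydrogen and N1 carries none. The acetoxy group stands on C5 on both sides of the arrow, and its own bonds are untouched as drawn. The product holds two rings that share the atoms C5 and C9. In it, C5 is bonded to the acetoxy oxygen, to C7, to C9 and to a methylene group, while C9 is bonded to N4, to C5, to a methylene group and to its hydrogen, and both atoms are drawn with a defined configuration.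

At B3LYP-D3(BJ)/def2-SVP in the gas phase: electronic energies, counted from the complex of the two partners; a bond's progress is the share made of its change in Wiberg bond order between the path's two ends. This step's barrier is 14.3 kcal/mol and its reaction energy -55.1 kcal/mol. The saddle point in numbers: C7-C5 2.32 Å (bond order 0.26) and N4-C9 2.34 Å (bond order 0.25). At the saddle point the two forming bonds have come 26% of their way on the mean; its class, 273 steps computed alike, has a median of 23%, with eight of ten from 19% to 26%: this step lies at the upper edge of that span, within a point of its end. Of these steps the half with a reaction energy of -56.0 kcal/mol or under has its saddle points at a median of 22%, the other half at 25%: in this class the bonds have come less far at the saddle points of the more downhill steps; this step is of the less downhill half. Its class beside two others computed alike, in the order of their median reaction energies; each gives that median and the median of how far the bonds have come at the saddle points: this step's class, 273 steps: -56.0 kcal/mol, 23%; a [3,3]-sigmatropic rearrangement of an allylic imidate to an amide (the Overman type), 90 steps: -19.1 kcal/mol, 45%; a 1,3-dipolar cycloaddition of nitrous oxide to an alkene, 71 steps: +0.9 kcal/mol, 42%. On a next step of this step's class allow for 4 points to either side of the class's median: eight of ten or more of its steps lie within that; less far the more downhill that next step is. At the more reliable ωB97M-V/def2-TZVP the median reaction energy for the 1,3-dipolar cycloaddition of nitrous oxide to an alkene would be about -5 kcal/mol in place of +0.9 kcal/mol, so over half of the steps counted for it are downhill, not uphill.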